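Study notes, groups around the reacting atoms, straight off the drawing: `O=[S:9]1(=O)[CH2:8][CH:1]=[C:2](Cl)[C@H:5]1c1ccccc1>>O=[S:9]=O.Cl/[C:2]([CH:1]=[CH2:8])=[CH:5]/c1ccccc1`. On the left, S9 carries two oxo oxygens and is bonded to C8 and C5. C8 is a methylene carbon, C5 carries one hydrogen and a phenyl group and is the drawn stereocentre, and C2, its ring neighbour, carries the chlorine. As drawn, from left to right, this step is a cheletropic loss of sulfur dioxide from a 3-sulfolene to a diene.

The left side is a single molecule, a five-membered ring of one sulfur and four carbons. The right side is two separate molecules. One is sulfur dioxide, `O=[S:9]=O`: S9 with its two oxygens, bonded to no carbon. The other is the diene `Cl/[C:2]([CH:1]=[CH2:8])=[CH:5]/c1ccccc1`, an open chain running C8, C1, C2, C5, with a methylene end at C8 and the phenyl group at the C5 end. C8-S9 breaks and C5-S9 breaks. No new bond joins two atoms that were apart in the ring. C8-C1 rises to a double bond, C2-C5 rises to a double bond, and C1-C2 drops to a single bond. C5 is now a doubly bonded carbon and no stereocentre, and the C2-C5 double bond is drawn with a defined geometry.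

Electronic energies in the gas phase are used throughout; the two levels differ in how the energy is computed, not in the structures: the geometries are those of B3LYP-D3(BJ)/def2-SVP; by reaction energy is meant the difference between the separate, relaxed molecules of the two sides. The reaction energy of this step is 13.6 kcal/mol at M06-2X/def2-TZVP, 15.2 kcal/mol at ωB97M-V/def2-TZVP, a shift of +1.6 kcal/mol. Within the class, over 493 counted steps, the shift has a median of +0.8 kcal/mol, eight of ten from +0.4 kcal/mol to +1.5 kcal/mol; this step is among those counted and lies over that span. With a further step of this class in hand, the estimate of the reaction energy at ωB97M-V/def2-TZVP is the value at M06-2X/def2-TZVP plus 0.8 kcal/mol, give or take 0.7 kcal/mol (how far that span reaches from its median); it is the shift's spread that the margin measures: how near either level comes to the true value is another matter. Worked on this step, 13.6 kcal/mol plus 0.8 kcal/mol makes 14.4 kcal/mol; the value computed at ωB97M-V/def2-TZVP is 15.2 kcal/mol; the two values lie 0.8 kcal/mol apart, outside the margin.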